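Student: The same amino alcohol acid can rearrange in two ways, so which bonds change in each, and how high is each barrier?

Tutor: Let us read the bonds off the structures. The reactant, `C[CH2:10][C:4]([NH2:7])([OH:1])C[C:9](=[O:2])O`, has a carbon C4 that carries an amino group, a hydroxyl group and the ethyl group whose methylene carbon is C10. One methylene group further on sits the acid carbon C9 with its carbonyl oxygen O2.

In channel 2, written `C[CH2:10][C:4](O)(C[C:9](O)=[O:2])[NH2:7]>>[H]/[N:7]=[C:4](\O)C[C:9](O)([OH:2])[CH2:10]C`, C4-C10 breaks and C10-C9 forms, which puts the ethyl group on the acid carbon. The amino hydrogen H7 changes hands as well: N7-H7 breaks and O2-H7 forms. C4-N7 rises to a double bond and C9-O2 drops to a single bond. The product is `[H]/N=C(\O)CC(O)(O)CC`.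

In channel 1, written `C[CH2:10][C:4](N)(C[C:9](O)=[O:2])[OH:1]>>C[CH2:10][C:9](O)(C[C:4](N)=[O:1])[OH:2]`, the carbon part is the same. C10-C4 breaks and C9-C10 forms. Here the hydrogen comes from the hydroxyl group on C4: O1-H1 breaks and O2-H1 forms. C4-O1 rises to a double bond, C9-O2 drops to a single bond, and the product is `CCC(O)(O)CC(N)=O`.

In both channels the reacting atoms form a ring of six atoms at the transition state. The fork lies in which group on C4 gives up its hydrogen. That leaves three questions. How far has each bond come at each saddle point? How high is each barrier? How do the two products compare in energy?

Take channel 2. Its optimised saddle point has lengths of 2.12 Å for C10-C9 and 1.75 Å for O2-H7 and 2.44 Å for C4-C10 and 1.05 Å for N7-H7 at the transition state of channel 2. A word on the measure of progress: bond orders are Wiberg bond orders in the IAO basis, at B3LYP-D3(BJ)/def2-SVP on the data set's geometries. On the two carbon-carbon bonds, C4-C10 stands at 78% of its change in bond order at the transition state of channel 2, and C10-C9 stands at 44% of its change in bond order. On the hydrogen, N7-H7 stands at 16% of its change in bond order, and O2-H7 stands at 12% of its change in bond order. Setting the ethyl group beside the hydrogen: at the transition state of channel 2, N7-H7 is less advanced than C4-C10, and C10-C9 is further along than O2-H7 at the transition state of channel 2.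

Now channel 1. Its saddle point shows lengths of 2.21 Å for C9-C10 and 1.53 Å for O2-H1 and 2.38 Å for C10-C4 and 1.04 Å for O1-H1 at the transition state of channel 1. For the carbon-carbon pair, C10-C4 stands at 74% of its change in bond order, and C9-C10 stands at 37% of its change in bond order. For the hydrogen, O1-H1 stands at 24% of its change in bond order, and O2-H1 stands at 22% of its change in bond order. Again with the ethyl group beside the hydrogen: C10-C4 is further along than O1-H1 at the transition state of channel 1, and at the transition state of channel 1, O2-H1 is less advanced than C9-C10. As to where the saddle points stand between the two sides, the transition state is early in both channels.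

Next come the energies, and they need a convention: unless something else is named, an energy here is an electronic energy at B3LYP-D3/TZVP in the gas phase, and a barrier is counted from the reactant as the data set optimised it on its own. The energies are the RGD1 data set's own, at B3LYP-D3/TZVP; the set assigned each saddle point to its reaction with a trained classifier and reports no path followed from any of them at a DFT level; bond orders and charges are ours, at B3LYP-D3(BJ)/def2-SVP on the data set's geometries.

For the barriers, the calculation finds that from channel 1 to channel 2 the barrier in electronic energy at B3LYP-D3/TZVP in the gas phase (above the reactant as the data set optimised it on its own) goes up by 10.4 kcal/mol, from 64.4 kcal/mol to 74.8 kcal/mol. The verdict: channel 1 has the lower barrier of the two channels told here.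

What about the products? One holds a carbon-nitrogen double bond at C4, the other a carbon-oxygen double bond there. On their energies, the reaction energy in electronic energy at B3LYP-D3/TZVP in the gas phase (between the molecules of the two sides, each as the data set optimised it on its own) on channel 2, 13.0 kcal/mol, is higher than that on channel 1, -3.7 kcal/mol.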